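Phenyl member: `CC(=O)[C@@H:4]([O:8][C:6](C)=[O:7])[CH2:5]c1ccccc1>>C[C:6]([OH:7])=[O:8].CC(=O)/[CH:4]=[CH:5]/c1ccccc1`

Isopropyl member: `CC(=O)[C@@H:4]([O:8][C:6](C)=[O:7])[CH2:5]C(C)C>>C[C:6]([OH:7])=[O:8].CC(=O)/[CH:4]=[CH:5]/C(C)C`

The two reactions drawn here belong to one class: read from left to right, each is an ester pyrolysis (syn elimination of an acid from a carboxylic or carbonic ester).

What stays the same in both reactions is the working end of the molecule. Each starting material is an acetate ester of a secondary alcohol that also carries a methyl ketone. C4 is the carbon bearing the ester oxygen O8, the ketone carbonyl and one hydrogen, and it is bonded to C5. The carbonyl carbon of the acetate is C6, with O8 on one side and the carbonyl oxygen O7 on the other. C5 is a methylene carbon, and H5 is one of its two hydrogens. In both reactions one new bond forms, H5-O7, and two bonds break, H5-C5 and C4-O8. C5-C4 rises to a double bond, O8-C6 rises to a double bond, and C6-O7 drops to a single bond. The ketone carbonyl stays intact on C4, next to the reacting atoms. The one group that differs sits directly on C5, the carbon whose bond to H5 breaks: the phenyl member has a benzene ring there, and the isopropyl member has an isopropyl group, bonded through the carbon that carries its two methyl groups. Both reactions give acetic acid, with the former H5 on O7. The other product is an unsaturated methyl ketone, drawn trans across C5-C4: the phenyl member gives the one with the benzene ring on C5, the isopropyl member the one with the isopropyl group on C5.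

At 1.0 kcal/mol or less a gap counts as too close to call; the numbers compared are barriers at B3LYP-D3(BJ)/def2-SVP in the gas phase; the geometries come from B3LYP-D3(BJ)/def2-SVP for both kinds of energy, the harmonic frequencies from the same level; both members' barriers are counted from the reactant at its lowest located minimum; the free energies are for 298.15 K, each molecule taken as an ideal gas at 1 atm.

In electronic energy the calculation gives 45.2 kcal/mol for the phenyl member and 46.8 kcal/mol for the isopropyl member, a gap of 1.6 kcal/mol with the phenyl member as the lower.

For the phenyl member the barrier in free energy is 41.0 kcal/mol, for the isopropyl member it is 42.5 kcal/mol; the gap is 1.5 kcal/mol, and the lower barrier is the phenyl member's.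

From electronic energy to free energy the phenyl member's barrier moves by -4.2 kcal/mol and the isopropyl member's by -4.3 kcal/mol; with its sign, as the isopropyl member's barrier less the phenyl member's, the gap reads +1.6 kcal/mol and then +1.5 kcal/mol: a move of 0.1 kcal/mol.

With 195 pairs of 216 reactions of this class counted, barriers move by 4.7 kcal/mol in the median, gaps by 0.5 kcal/mol, each taken without its sign; in eight of ten pairs the gap moves by 1.1 kcal/mol at most; where the gap is called in electronic energy, in 136 pairs, the order holds in free energy in 125, turns in none and is too close to call in 11; the count takes in this pair too.

When a further pair of the class is taken up, the estimate of the gap in free energy is the gap in electronic energy, to within 1.1 kcal/mol in eight cases of ten; a barrier by itself moves by 4.7 kcal/mol in the median, at least twice as far as a gap (0.5 kcal/mol); what is counted is what the change of the kind of energy does to a pair's gap, not the error of the harmonic treatment.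

Here the gap moves by 0.1 kcal/mol, which is within the allowance of 1.1 kcal/mol; the phenyl member has the lower barrier in electronic energy and in free energy alike: the order holds.

How often such an estimate holds was counted on some computed cases of the class; for further cases it may hold less often.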